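In `COCC[S@H+:1][Si-:2](C)C>>COCC[S:1][SiH:2](C)C`, the structure on the left places three groups on S1: the hydrogen H1, the silicon atom Si2 and a methoxyethyl chain joined through its methylene end. Si2 carries two methyl groups beside S1, which gives it three neighbours as drawn. S1 bears a formal positive charge and Si2 a formal negative charge, on adjacent atoms. The step drawn here, read from left to right, is a shift of a hydrogen from sulfur to silicon in the Lewis adduct of a silylene with a single thiol molecule, the second half of the insertion into the S-H bond, computed in the gas phase. Three atoms react: S1, Si2 and H1. The Si2-H1 bond forms and the S1-H1 bond breaks, and the atom that gives up H1 is directly bonded to the atom that receives it. In the product, the new Si2-H1 bond gives Si2 four neighbours: the two methyl groups, S1 and H1. S1 now bears only Si2 and the chain, and neither atom carries a formal charge. One level throughout, B3LYP-D3(BJ)/def2-SVP, geometries and harmonic frequencies included; 298.15 K, an ideal gas at 1 atm; in this class one molecule passes through the saddle point; each barrier is taken from the reactant at its lowest located minimum. To the electronic barrier are added the changes in zero-point energy and thermal enthalpy and the entropy term, which is minus the temperature times the change in entropy. The electronic barrier of this step, 12.4 kcal/mol, becomes 9.9 kcal/mol in free energy: the correction amounts to -2.5 kcal/mol. A lone molecule gives up neither its translation nor much of its rotation on the way up, so the entropy term stays small: -0.2 kcal/mol. The median of the corrections over 141 counted steps of this class is -2.2 kcal/mol; between -2.8 kcal/mol and -1.7 kcal/mol lie four of five; the step told here lies inside that range. The rule to carry over: electronic barrier less 2.2 kcal/mol gives the barrier in free energy, within 0.6 kcal/mol for at least four in five counted steps. Here: 10.2 kcal/mol with the median correction, 9.9 kcal/mol by the calculation: 0.3 kcal/mol apart, inside the margin.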